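The forecaster saw the structures, the bonds that change and the question, and it saw no number of the calculation. Drawn out, the step is `[C:3](C)(=[O:6])[O:5][C@H:1](c1c2c(sc1)cccc2)[CH2:8]CN1CCN(c2c3OCCOc3ccc2)CC1>>[C:3](C)([OH:6])=[O:5].O1c2cccc(c2OCC1)N1CCN(C/[CH:8]=[CH:1]/c2c3ccccc3sc2)CC1`.

The reaction is a loss of acetic acid from an acetate.

Which bonds must change? In the reactant, O5 joins C3 to C1, O6 is the carbonyl oxygen on C3, and H8 sits on C8, the neighbour of C1. C1 also carries the fused sulfur-containing ring system, and C8 carries a methylene joined to a piperazine nitrogen. As drawn, O6-H8 forms, while O5-C1 and C8-H8 break. In the products, C3-O6 falls to a single bond, and C3-O5 and C1-C8 each rise to a double bond.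

What barrier should such a step have? The forecaster reasoned that O6 would pick up H8 from C8 while O5-C1 would break. It reasoned that cleavage of O5-C1 would outpace the hydrogen transfer. The forecaster reasoned that C1 would develop positive charge and that the leaving acetate would carry matching negative charge. The forecaster thought that the benzothiophene on C1 should stabilise this charge well. It argued that the barrier should therefore lie clearly below that of a simple alkyl acetate. The forecaster expected only a small net effect from the group on C8. The forecaster reasoned that charge separation would be costly in the gas phase.

What should the transition state look like? The forecaster expected a structure with ion-pair character and a strongly stretched O5-C1. The forecaster expected H8 to be roughly shared but leaning to O6. It reasoned that the acetate-like fragment would be strongly basic.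

How high does the barrier lie?

The origin of the energies and geometries is a neural network potential, OrbMol v2. The potential aims to copy ωB97M-V in def2-TZVPD. A small network trained on related steps at the potential's target DFT level corrected each electronic energy.

Gas-phase free energy (298 K, 1 atm, low modes after Grimme) is meant, measured from the starting minimum.

The computation returns an activation barrier of 36.8 kcal/mol. The blind forecast of 39.0 kcal/mol for the barrier turned out 2.2 kcal/mol too high. For the step as a whole, the computed balance is an energy change of 0.2 kcal/mol between the path's two minima, the products lying together as one complex. One starting conformer lies behind the barrier.

Where does H8 stand at the transition state? The Wiberg bond orders were computed with GFN2-xTB. The reactant has C8-H8 at 1.09 Å at the path's start. The optimised transition state has C8-H8 of length 1.26 Å in the transition structure and an O6-H8 distance of 1.39 Å in the transition state. The forecast of 1.30 Å for O6-H8 ended up 0.09 Å too short. The product has O6-H8 at 0.97 Å at the path's end. In terms of bonding, the transition state shows a C8-H8 bond order of 0.51 at the saddle and an O6-H8 bond order of 0.30. The guess that H8 would lean to O6 did not hold, as it still leans to C8.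

What of the remaining bonds around C3 and C1? The transition state carries a C1-C8 bond order of 1.34, a C3-O5 bond order of 1.52 and a C3-O6 bond order of 1.40.

The last question concerns the breaking carbon-oxygen bond. Its computed bonding at the saddle point amounts to an O5-C1 bond order of 0.20. The reactant has an O5-C1 length of 1.46 Å at the reactant end, and the saddle point has O5-C1 of length 2.16 Å in the transition state. The forecast of 2.30 Å for O5-C1 proved 0.14 Å too long. Thermal terms stem from the potential without the correction.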